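At the reactant end of the path nothing new has been made, and the drawing tells me what to watch: `C1CC1[N+:4](=[CH2:5])[O-:2].C[C:3](C)=[CH:1]OC(F)(F)F>>C[C:3]1(C)[O:2][N:4](C2CC2)[CH2:5][C@@H:1]1OC(F)(F)F`. As drawn, from left to right, this step is a 1,3-dipolar cycloaddition of a nitrone to an alkene.

I start with the nitrone. N4 carries a cyclopropyl ring of three carbons, the oxygen O2 and the methylene carbon C5. The formal plus charge stands on N4 and the formal minus charge on O2. In the alkene, C1 and C3 are the two ends of the double bond. C3 carries two methyl groups. C1 carries one hydrogen and the trifluoromethoxy group, joined through its oxygen.

Reading across the arrow, two bonds form: C5-C1 and O2-C3. C5-N4 drops to a single bond, and C1-C3 drops to a single bond. The drawn product has a ring of five atoms: C1, C3, O2, N4 and C5. The cyclopropyl ring stays on N4. O2 ends up joined to the carbon with the two methyl groups, and C5 ends up joined to the carbon with the trifluoromethoxy group. The product is drawn with a defined configuration at C1.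

The calculated path goes through the endo transition state. For everything that comes next, here the level is B3LYP-D3(BJ)/def2-SVP in the gas phase, energies are told in electronic energy and a barrier is measured from the complex of the two partners, save where something else is named. Alongside that, the bond orders are of Wiberg's kind, in the IAO basis. The path runs in one stage.

The atoms to watch are C5 and C1 on one side, O2 and C3 on the other: at 26% of the stretch of the path in which the bonds change, the electronic energy at B3LYP-D3(BJ)/def2-SVP in the gas phase is 13.1 kcal/mol above the complex of the two partners, with C5-C1 at 2.45 Å (bond order 0.14), O2-C3 at 2.34 Å (0.12).

How high is the climb for this step? The calculation comes to a 17.4 kcal/mol barrier in electronic energy above the complex of the two partners at B3LYP-D3(BJ)/def2-SVP in the gas phase. Right beside it stands a 20.6 kcal/mol barrier in electronic energy above the complex of the two partners at ωB97M-V/def2-TZVP//B3LYP-D3(BJ)/def2-SVP in the gas phase.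

Where does the transition state lie? The transition state is reached at 48% of the stretch of the path in which the bonds change.

How far have the two forming bonds come at that spot? The two forming bonds have made 38% of their change in bond order at the transition state, on average: by that measure (under 40% early, over 60% late) it is early; where it lies on the way, in per cent of the stretch, is another measure.

Then the pair C5-C1 and O2-C3 comes up again: at 96% of the stretch of the path in which the bonds change, the electronic energy at B3LYP-D3(BJ)/def2-SVP in the gas phase is 12.1 kcal/mol below the complex of the two partners, with C5-C1 at 1.59 Å (bond order 0.94), O2-C3 at 1.62 Å (0.82).

The path goes on beyond the point at 96% of that stretch: the energy there is still 8.9 kcal/mol above the minimum at the product end of the path. The step comes out with a reaction energy of -21.0 kcal/mol in electronic energy between the minima at the two ends of the path at B3LYP-D3(BJ)/def2-SVP in the gas phase.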